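What can be read off before any energy is known? The reaction as drawn is `Br/[CH:1]=[CH:8]/[CH:9]=[CH2:7].Fc1ccc(C[CH:3]=[O:4])cc1>>Fc1ccc(C[C@H:3]2[C@H:1](Br)[CH:8]=[CH:9][CH2:7][O:4]2)cc1`. The diene `Br/[CH:1]=[CH:8]/[CH:9]=[CH2:7]` carries bromine on C1 and ends in the methylene C7, while the aldehyde `Fc1ccc(C[CH:3]=[O:4])cc1` brings C3 and O4. C1-C3 forms and C7-O4 forms. The carbon-oxygen bond C3-O4 drops to a single bond, C1-C8 and C9-C7 drop to single bonds, and C8-C9 gains double-bond character. The product `Fc1ccc(C[C@@H]2OCC=C[C@H]2Br)cc1` holds a six-membered ring with one oxygen in it.

The two reactions differ in one group. The aldehyde of the other member is `CN(C)C(=O)C[CH:3]=[O:4]`. C3 carries a methylene in both, and that methylene carries either the 4-fluorophenyl group or the dimethylcarbamoyl group. The varied group sits one atom removed from C3 and on no atom that gains or loses a bond.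

Can a group at that remove touch the barrier at all? The forecaster reasoned that the dimethylcarbamoyl group would pull on C3 more strongly through the methylene than the 4-fluorophenyl group would. It reasoned that the empty orbital of the carbonyl would then lie lower and that C3 would be more open to attack from C1. The forecaster judged that the intervening methylene would weaken this effect. It concluded that the dimethylcarbamoyl member would have the lower barrier, and it put a figure on the gap.

Unless the sentence names something else, read every energy as electronic energy at ωB97M-V/def2-TZVP on geometries from B3LYP-D3(BJ)/def2-SVP in the gas phase and every barrier as measured from the separated molecules. On the ranking of the two members, the blind forecast that the dimethylcarbamoyl member would have the lower barrier holds: the barrier in electronic energy above the separated molecules at ωB97M-V/def2-TZVP//B3LYP-D3(BJ)/def2-SVP in the gas phase for the 4-fluorophenyl member, 23.7 kcal/mol, is higher than that for the dimethylcarbamoyl member, 22.2 kcal/mol. Taken as one figure, the barrier in electronic energy above the separated molecules at ωB97M-V/def2-TZVP//B3LYP-D3(BJ)/def2-SVP in the gas phase of the 4-fluorophenyl member lies 1.5 kcal/mol above that of the dimethylcarbamoyl member. The blind forecast of 1.5 kcal/mol for the gap by which the dimethylcarbamoyl member would lie below the other, both barriers taken in electronic energy above the separated molecules at ωB97M-V/def2-TZVP//B3LYP-D3(BJ)/def2-SVP in the gas phase, came out exactly right, which counts as a hit.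

What do the two transition states look like? In each, the reacting atoms form a ring of six atoms on the exo path. The varied group stands next to C3, and the bond to ask about is C1-C3. Then comes C7-O4, the other new bond. How long is each in the one member and in the other, and what charge sits on C1, C7, C3 and O4? For the charges, bond orders are Wiberg bond orders in the IAO basis and charges are IAO charges, at B3LYP-D3(BJ)/def2-SVP. The two members are about the same in the C1-C3 distance, the C7-O4 distance, the charge on C1, the charge on C7, the charge on C3 and the charge on O4, all at the transition state.

Where on the path does each saddle point stand? The transition state is central in both members.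

And where does the step end, once the ring has closed? The reaction energy in electronic energy between the separate, relaxed molecules of the two sides at ωB97M-V/def2-TZVP//B3LYP-D3(BJ)/def2-SVP in the gas phase for the 4-fluorophenyl member, -31.2 kcal/mol, is lower than that for the dimethylcarbamoyl member, -28.9 kcal/mol.

One check is left: what do the same two barriers look like at the level used for the geometries? The barrier in electronic energy above the separated molecules at B3LYP-D3(BJ)/def2-SVP in the gas phase for the dimethylcarbamoyl member, 15.6 kcal/mol, is lower than that for the 4-fluorophenyl member, 17.1 kcal/mol.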